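In the reaction as drawn, `CC(=O)O[C:7]1=[C:10](Cl)[C:5](=[O:1])[C:9](=[O:8])[O:2]1>>CC(=O)O[C:7]([C:10](Cl)=[C:5]=[O:1])=[O:2].[C-:9]#[O+:8]`, an acetoxy group sits on C7 and a chlorine atom on C10, while C5 and C9 are neighbouring carbonyl carbons bearing O1 and O8. As drawn, from left to right, this step is a loss of carbon monoxide from a furan-2,3-dione to an alpha-oxoketene. The reactant `CC(=O)O[C:7]1=[C:10](Cl)[C:5](=[O:1])[C:9](=[O:8])[O:2]1` has a five-membered ring. O2 is the one oxygen in that ring, bonded to C7 and C9, and C7 and C10 share a carbon-carbon double bond. Two molecules stand on the product side. One is carbon monoxide, `[C-:9]#[O+:8]`, made up of C9 and O8. The other is the open chain `CC(=O)O[C:7](=[O:2])[C:10](Cl)=[C:5]=[O:1]`, in which O2 is a carbonyl oxygen on C7, and C10, C5 and O1 form the ketene unit. Two bonds break, O2-C9 and C9-C5, and no bond forms between atoms that were unconnected in the reactant. O2-C7 rises to a double bond. C10-C7 drops to a single bond. C5-C10 rises to a double bond, and C9-O8 rises to a triple bond. By reaction energy is meant the difference between the separate, relaxed molecules of the two sides; both levels are run on one set of geometries, from B3LYP-D3(BJ)/def2-SVP; all energies are electronic energies in the gas phase. For this step the calculation gives a reaction energy of 15.3 kcal/mol at B3LYP-D3(BJ)/def2-SVP and of 8.8 kcal/mol at ωB97M-V/def2-TZVP; the shift is -6.5 kcal/mol. Among the 350 steps counted for this class, the shift has its median at -8.0 kcal/mol; -8.7 kcal/mol to -6.3 kcal/mol holds eight of ten; this step, one of those counted, lies inside that span. For a further step of this class, take 8.0 kcal/mol off its reaction energy at B3LYP-D3(BJ)/def2-SVP to estimate the one at ωB97M-V/def2-TZVP; the margin is 1.7 kcal/mol (how far the span above reaches from its median); what the margin covers is the shift's spread among the counted steps, not the error of either level. This step by the rule: 15.3 kcal/mol less 8.0 kcal/mol comes to 7.3 kcal/mol, against 8.8 kcal/mol at ωB97M-V/def2-TZVP; 1.5 kcal/mol apart, inside the margin.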